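Take the amide `CCC[NH:5][C:6](=O)[CH3:1]` and read what sits around its reacting atoms. The nitrogen, N5, carries a propyl group, one hydrogen, H5, and the carbonyl carbon C6. The propyl group is a straight chain of three carbons, joined to N5 through its methylene end. And C6? It carries a doubly bonded oxygen and a methyl group, whose carbon is C1. No formal charge is drawn on any atom, here or on the other side of the arrow.

Now the whole step as drawn: `CCC[NH:5][C:6](=O)[CH3:1]>>CCC[N:5]=[C:6]=O.[CH4:1]`. What is called its class here: steps of two public data sets, computed anew, whose bonds form, break and change in order between the same elements and in the same pattern as this one's.

One molecule goes in and two come out. What has to happen between them? Start with the hydrogen on nitrogen: the N5-H5 bond breaks. Next look at the methyl group on the carbonyl carbon: the C6-C1 bond breaks as well, and the methyl group leaves C6. Where does H5 end up? On C1: the C1-H5 bond forms. Which bond is left to account for? N5-C6, drawn single in the amide, rises to a double bond. The carbon-oxygen double bond at C6 is drawn the same on both sides of the arrow, and the propyl group keeps its place on N5. At the transition state, H5, N5, C6 and C1 form a ring of four atoms.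

What is new on the far side of the arrow? One product is propyl isocyanate, `CCC[N:5]=[C:6]=O`, in which N5 now bears no hydrogen and C6 bears two double bonds, one to N5 and one to oxygen. The other is methane, `[CH4:1]`, a separate molecule whose carbon C1 bears four hydrogens, the former H5 among them.

Gas phase, electronic energies, barriers from the minimum at the reactant end of the path; the geometries come from B3LYP-D3(BJ)/def2-SVP. Between B3LYP/def2-SVP and B3LYP-D3(BJ)/def2-SVP this step's barrier moves by +0.3 kcal/mol: from 82.9 kcal/mol to 83.2 kcal/mol. That move has a median of 0.0 kcal/mol in its class (175 steps computed alike) and runs from -0.5 kcal/mol to +0.6 kcal/mol in eight of ten: this step lies inside that span. A small median move, 0.0 kcal/mol: what counts on a next step of this class computed alike is the allowance, 0.6 kcal/mol around the barrier at B3LYP/def2-SVP with the median added: it held in eight of ten or more of these steps. For this step too the sum came within the allowance: 82.9 kcal/mol, 0.3 kcal/mol from its barrier at B3LYP-D3(BJ)/def2-SVP; without the median added the miss is 0.3 kcal/mol; this step is itself among the 175 steps counted.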